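Reading the drawing of `c1ccc([C@H:3]2[CH:2]=[CH:4][CH2:7]2)nc1>>c1ccc(/[CH:3]=[CH:2]/[CH:4]=[CH2:7])nc1`, I find one group beyond hydrogen on the reacting carbons: a pyridine ring, attached to C3 through the carbon next to its nitrogen. As drawn, from left to right, this step is an electrocyclic ring opening of a cyclobutene.

The starting material is a four-membered all-carbon ring holding one double bond, C2-C4. C3 and C7 are the two saturated carbons of that ring, and they are bonded to each other. C3 carries the pyridine ring and one hydrogen, and it is a stereocentre, drawn as a single enantiomer. C7 is a plain methylene with two hydrogens. C2 and C4, the alkene carbons, carry one hydrogen each, so the double bond has no substituent of its own. The pyridine nitrogen stands two bonds from C3, and the pyridine ring has no other substituent.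

Every bond that changes lies in the four-membered ring. C3-C7, the bond between the two saturated carbons, breaks. C3-C2 rises to a double bond, C4-C7 rises to a double bond, and C2-C4 drops to a single bond. None of the bonds of the pyridine ring changes.

What is new in the product is an open chain of four carbons with two double bonds. C3 now bears the pyridine ring, one hydrogen and a double bond to C2, drawn trans, and it is a stereocentre no more. C7 is now a methylene end, double-bonded to C4.

Counted from the reactant at its lowest located minimum: electronic energies, gas phase, geometries from B3LYP-D3(BJ)/def2-SVP throughout. The barrier of this step: 31.4 kcal/mol at M06-2X/def2-TZVP; 32.2 kcal/mol at ωB97M-V/def2-TZVP; the move, +0.8 kcal/mol. Among the 208 steps of its class computed alike the median move is +0.3 kcal/mol; between 0.0 kcal/mol and +0.9 kcal/mol lie eight of ten: this step lies inside that span. Between M06-2X/def2-TZVP and ωB97M-V/def2-TZVP the class's median move is small, +0.3 kcal/mol: on a next step of this class computed alike it is the allowance that counts: 0.6 kcal/mol around the barrier at M06-2X/def2-TZVP with the median added, as in eight of ten or more of these steps. Tried on this step: 31.7 kcal/mol expected, 32.2 kcal/mol found at ωB97M-V/def2-TZVP: off by 0.5 kcal/mol, inside the allowance.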